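Notes to self on this azide and cycloalkene pair. Read the drawn molecules before anything else: `C=C[N:3]=[N+:9]=[N-:8]` and `CC(C)[C:2]1=[CH:1]CCC1`. The azide chain runs N3, N9, N8. N3 carries the vinyl group, N9 is the middle nitrogen with the formal plus charge, and N8 is the terminal nitrogen with the formal minus charge and no substituent. In the other molecule the double bond joins C2 and C1, both members of a five-membered carbon ring. C2 carries the isopropyl group and no hydrogen. C1 carries one hydrogen and no substituent outside the ring. Each molecule therefore has two distinct reacting ends, and there are two ways to line them up.

Way one is the isopropyl-bearing carbon at substituted nitrogen: `C=C[N:3]=[N+:9]=[N-:8].CC(C)[C:2]1=[CH:1]CCC1>>C=C[N:3]1[N:9]=[N:8][C@@H:1]2CCC[C@:2]12C(C)C`. Here N3-C2 forms and N8-C1 forms. Way two is the isopropyl-bearing carbon at terminal nitrogen: `C=C[N:3]=[N+:9]=[N-:8].CC(C)[C:2]1=[CH:1]CCC1>>C=C[N:3]1[N:9]=[N:8][C@:2]2(C(C)C)CCC[C@H:1]12`. Here N3-C1 forms and N8-C2 forms. Either way two bonds form, the carbon-carbon double bond drops to a single bond, and N3-N9 drops to a single bond. Way one puts N3 with its vinyl group directly on the carbon bearing the isopropyl group. Way two puts the bare N8 on that carbon and N3 on C1.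

What would someone expect from the structures alone? The forecaster reasoned that the alkene with its alkyl groups would act as the nucleophile and the azide as the electrophile. It reasoned that N8 would be the electrophilic end of the azide and N3 the less electrophilic end. It thought that C2 would hold partial positive charge best and that C1 would have the largest lobe in the filled orbital. The forecaster reasoned that N8 and C1 would make the electronic match of way one. A penalty was expected on the same way: the quaternary carbon would stand next to the nitrogen with the vinyl group. The forecaster judged that the electronic match would outweigh the penalty. The forecaster expected that way one would have the lower barrier, and it guessed a figure for the gap.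

Here the level is ωB97M-V/def2-TZVP//B3LYP-D3(BJ)/def2-SVP in the gas phase, energies are told in electronic energy and a barrier is measured from the separated molecules, save where something else is named. As to the two barriers, the blind forecast that the isopropyl-bearing carbon at substituted nitrogen path would have the lower barrier holds: the barrier in electronic energy above the separated molecules at ωB97M-V/def2-TZVP//B3LYP-D3(BJ)/def2-SVP in the gas phase on the isopropyl-bearing carbon at terminal nitrogen path, 19.4 kcal/mol, is higher than that on the isopropyl-bearing carbon at substituted nitrogen path, 17.6 kcal/mol. The blind forecast of 1.5 kcal/mol for the gap by which the isopropyl-bearing carbon at substituted nitrogen path would lie below the other, both barriers taken in electronic energy above the separated molecules at ωB97M-V/def2-TZVP//B3LYP-D3(BJ)/def2-SVP in the gas phase, came out 0.3 kcal/mol too small, which counts as a hit. In the calculation, the barrier in electronic energy above the separated molecules at ωB97M-V/def2-TZVP//B3LYP-D3(BJ)/def2-SVP in the gas phase of the isopropyl-bearing carbon at substituted nitrogen path lies 1.8 kcal/mol below that of the isopropyl-bearing carbon at terminal nitrogen path. The isopropyl-bearing carbon at substituted nitrogen path is favoured over the isopropyl-bearing carbon at terminal nitrogen path, of the paths computed.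

Now, what do the two saddle points look like? At both, the reacting atoms C1, C2, N3, N9 and N8 form a ring of five atoms. The bond orders are of Wiberg's kind, in the IAO basis, at B3LYP-D3(BJ)/def2-SVP.

Take C2 at N3: the optimised structure has 2.25 Å for N3-C2 and 2.12 Å for N8-C1 at the transition state of the isopropyl-bearing carbon at substituted nitrogen path. N8-C1 at the transition state of the isopropyl-bearing carbon at substituted nitrogen path, 2.12 Å, is shorter than N3-C2, 2.25 Å. N3-C2 has made 28% of its change in bond order at the transition state of the isopropyl-bearing carbon at substituted nitrogen path, and N8-C1 has made 37% of its change in bond order.

Now C1 at N3: the saddle point has 2.22 Å for N3-C1 and 2.19 Å for N8-C2 at the transition state of the isopropyl-bearing carbon at terminal nitrogen path. N3-C1 at the transition state of the isopropyl-bearing carbon at terminal nitrogen path, 2.22 Å, and N8-C2, 2.19 Å, are about the same. N3-C1 has made 29% of its change in bond order at the transition state of the isopropyl-bearing carbon at terminal nitrogen path, and N8-C2 has made 33% of its change in bond order. The transition state is early in both paths.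

Each way ends in its own product, `C=CN1N=N[C@@H]2CCC[C@@]21C(C)C` for way one and `C=CN1N=N[C@]2(C(C)C)CCC[C@H]12` for way two. Setting the two side by side, the reaction energy in electronic energy between the separate, relaxed molecules of the two sides at ωB97M-V/def2-TZVP//B3LYP-D3(BJ)/def2-SVP in the gas phase on the isopropyl-bearing carbon at substituted nitrogen path, -34.5 kcal/mol, is higher than that on the isopropyl-bearing carbon at terminal nitrogen path, -38.8 kcal/mol. To close, the geometry method's barriers: the barrier in electronic energy above the separated molecules at B3LYP-D3(BJ)/def2-SVP in the gas phase on the isopropyl-bearing carbon at terminal nitrogen path, 12.4 kcal/mol, is higher than that on the isopropyl-bearing carbon at substituted nitrogen path, 10.8 kcal/mol.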